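Let us look at a case where one molecule can rearrange in two ways. You start both times from the same ether, `C/[CH:9]=[CH:7]/[CH2:13][O:2][c:1]1[cH:4][cH:12][c:3](Br)[cH:11][cH:5]1`. The bonds that are made and broken carry the same labels on either route. What differs is the name of the transition-state shape, chair or boat, and the configuration at C9 relative to C4 in what comes out: `C=C[C@H](C)[C@H]1C=C(Br)C=CC1=O` from the chair, `C=C[C@@H](C)[C@H]1C=C(Br)C=CC1=O` from the boat.

Read the changes off the drawing with me. C4-C9 forms, joining a ring carbon next to the oxygen-bearing carbon to the methyl-bearing end of the side chain. O2-C13 breaks, releasing the methylene carbon from the oxygen. C1-O2 rises to a double bond, and you can see the ketone in the product. C13-C7 rises to a double bond, giving a vinyl group, while C7-C9 drops to a single bond. C4 now bears four substituents, a hydrogen among them, and the six-membered carbocycle is drawn as a dienone with the bromine still on C3. Written out whole, the chair route is `C/[CH:9]=[CH:7]/[CH2:13][O:2][c:1]1[cH:4][cH:12][c:3](Br)[cH:11][cH:5]1>>C[C@@H:9]([CH:7]=[CH2:13])[C@@H:4]1[C:1](=[O:2])[CH:5]=[CH:11][C:3](Br)=[CH:12]1`.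

What is open? Which of the two shapes has which barrier? How far along is each saddle point? Does the new bond keep pace with the breaking one? And do the two products differ in energy?

Take the bonds at the saddle point to begin with. A word on the measures: the charges are IAO charges and the bond orders are of Wiberg's kind, in the IAO basis, at B3LYP-D3(BJ)/def2-SVP. Where on the way from ether to dienone do the saddle points lie? In the computed bond orders, the transition state is central in both paths. How do the two key bonds compare within the chair? There, at the chair transition state, C4-C9 is less advanced than O2-C13. And the boat? Likewise, at the boat transition state, C4-C9 is less advanced than O2-C13. How evenly do all the changing bonds move? On that score, the synchronicity at the chair transition state, 0.68, is larger than that at the boat transition state, 0.61. As for the rest of what you can set side by side, the two paths are about the same in the mean share of their change in bond order that the two forming and breaking bonds have made, the charge on C4, the charge on O2, the charge on C13 and the charge on C9, all at the transition state.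

Now you need energies, and a convention for them: the level is ωB97M-V/def2-TZVP//B3LYP-D3(BJ)/def2-SVP in the gas phase and the energies are given in electronic energy, unless something else is named; a barrier is counted from the reactant at its lowest located minimum. What about the two products, which are diastereomers of one another? According to the calculation, the reaction energy in electronic energy between the separate, relaxed molecules of the two sides at ωB97M-V/def2-TZVP//B3LYP-D3(BJ)/def2-SVP in the gas phase on the boat path, 11.4 kcal/mol, and that on the chair path, 11.7 kcal/mol, are about the same.

That leaves the barriers, both counted from the same ether. At the geometry's own level, the barrier in electronic energy above the reactant at its lowest located minimum at B3LYP-D3(BJ)/def2-SVP in the gas phase on the boat path, 35.8 kcal/mol, is higher than that on the chair path, 33.9 kcal/mol. With the single points on those geometries, going from the boat path to the chair path lowers the barrier in electronic energy above the reactant at its lowest located minimum at ωB97M-V/def2-TZVP//B3LYP-D3(BJ)/def2-SVP in the gas phase by 2.9 kcal/mol, from 43.0 kcal/mol to 40.1 kcal/mol. The verdict you can write down is that the chair path is favoured over the boat path, of the paths computed.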